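Start with what sits on the reacting carbons. The diene `Br/[CH:6]=[CH:8]/[CH:2]=[CH2:3]` has a bromine and a hydrogen on its end carbon C6, and its other end, C3, is a bare methylene. The partner is a six-membered ring ketone, `O=C1CCC[C:5](Cl)=[CH:7]1`, with its double bond between C5 and C7. C5 carries the chlorine and a ring methylene. C7 carries a hydrogen and is attached to the carbonyl carbon. Each halogen therefore stands directly on a carbon that has to make a new bond.

The two ends of the diene can meet that double bond in two ways. In the meta pairing, C3-C7 and C6-C5 form, as in `Br/[CH:6]=[CH:8]/[CH:2]=[CH2:3].O=C1CCC[C:5](Cl)=[CH:7]1>>O=C1CCC[C@@:5]2(Cl)[C@H:6](Br)[CH:8]=[CH:2][CH2:3][C@@H:7]12`. The chlorine-bearing carbon and the bromine-bearing carbon end up bonded to each other. In the ortho pairing, C3-C5 and C6-C7 form, and the two halogen-bearing carbons stay apart. Either way C2-C8 rises to a double bond, and C3-C2, C8-C6 and the old C5-C7 link each drop to a single bond. The reacting atoms form a ring of six atoms at the transition state.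

Each pairing then splits by approach. On the exo paths the rest of the ring that holds C5 and C7 points away from the inner diene carbons, C2 and C8, and on the endo paths it points towards them. That gives four products: `O=C1CCC[C@@:5]2(Cl)[C@H:6](Br)[CH:8]=[CH:2][CH2:3][C@@H:7]12` for exo meta, `O=C1CCC[C@@:5]2(Cl)[C@@H:6](Br)[CH:8]=[CH:2][CH2:3][C@@H:7]12` for endo meta, `O=C1CCC[C@:5]2(Cl)[CH2:3][CH:2]=[CH:8][C@@H:6](Br)[C@H:7]12` for exo ortho and `O=C1CCC[C@:5]2(Cl)[CH2:3][CH:2]=[CH:8][C@H:6](Br)[C@H:7]12` for endo ortho. Within a pairing, the two products as drawn differ in the arrangement at C6 alone.

The forecaster reasoned that the carbonyl would make C5 the most electrophilic site of the double bond. The forecaster reasoned that the bromine on C6 would enlarge the coefficient on C3. It argued that the best electronic match would therefore pair C3 with C5 and C6 with C7. The forecaster judged that the meta pairing would be mismatched and would suffer from joining the two halogen-bearing carbons. The forecaster expected that both meta paths would sit above both ortho paths. The forecaster thought that endo would lie a little below exo within each pairing, and that the meta penalty would exceed the endo-exo gap.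

Now the barriers. The setting, unless another is named: electronic energy, ωB97M-V/def2-TZVP//B3LYP-D3(BJ)/def2-SVP, the gas phase, with a barrier measured from the separated molecules. The blind forecast that the barriers would rise in the order the endo ortho path, the exo ortho path, the endo meta path and the exo meta path does not hold: in rising order of the barrier in electronic energy above the separated molecules at ωB97M-V/def2-TZVP//B3LYP-D3(BJ)/def2-SVP in the gas phase: the endo meta path, 23.4 kcal/mol, and the exo meta path, 24.0 kcal/mol, about the same; the endo ortho path, 25.9 kcal/mol, and the exo ortho path, 26.4 kcal/mol, about the same.

Take the meta pair on its own. The barrier in electronic energy above the separated molecules at ωB97M-V/def2-TZVP//B3LYP-D3(BJ)/def2-SVP in the gas phase of the endo meta path and that of the exo meta path lie 0.6 kcal/mol apart, which counts as about the same. The endo meta path and the exo meta path lie too close to name a winner. Staying with the endo approach and changing the pairing, the barrier in electronic energy above the separated molecules at ωB97M-V/def2-TZVP//B3LYP-D3(BJ)/def2-SVP in the gas phase of the endo meta path lies 2.5 kcal/mol below that of the endo ortho path. The four paths span a range of 3.0 kcal/mol between the lowest and the highest value of the barrier in electronic energy above the separated molecules at ωB97M-V/def2-TZVP//B3LYP-D3(BJ)/def2-SVP in the gas phase in the series.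

What do the transition states look like? The bond orders are of Wiberg's kind, in the IAO basis, at B3LYP-D3(BJ)/def2-SVP. The transition state is early in all four paths.

Begin with the exo meta path, where C3-C7 has covered 38% of the way to its product bond order at the transition state of the exo meta path, and C6-C5 has covered 34% of the way to its product bond order. At the transition state of the exo meta path, C3-C7 and C6-C5 are about equally far along. On the endo meta path, C3-C7 has covered 40% of the way to its product bond order at the transition state of the endo meta path, and C6-C5 has covered 34% of the way to its product bond order.

The ortho paths come next. On the exo ortho path, C3-C5 has covered 45% of the way to its product bond order at the transition state of the exo ortho path, and C6-C7 has covered 28% of the way to its product bond order. C3-C5 is further along than C6-C7 at the transition state of the exo ortho path. The endo ortho path has its own pair of values: C3-C5 has covered 47% of the way to its product bond order at the transition state of the endo ortho path, and C6-C7 has covered 28% of the way to its product bond order. At the transition state of the endo ortho path, C3-C5 is further along than C6-C7.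

Then there is the question of how evenly the two new bonds grow on each path. In rising order of the synchronicity at the transition state: the endo ortho path, 0.74, and the exo ortho path, 0.76, about the same; the endo meta path, 0.93, and the exo meta path, 0.95, about the same.

Now the two ends of each path, the starting molecules and the product. In rising order of the reaction energy in electronic energy between the separate, relaxed molecules of the two sides at ωB97M-V/def2-TZVP//B3LYP-D3(BJ)/def2-SVP in the gas phase: the exo meta path, -43.5 kcal/mol, and the exo ortho path, -43.2 kcal/mol, about the same; the endo meta path, -40.2 kcal/mol; the endo ortho path, -38.1 kcal/mol. Does the reaction energy go along with the barrier here? Among the four paths, in two of the three pairs that differ in both, the lower barrier in electronic energy above the separated molecules at ωB97M-V/def2-TZVP//B3LYP-D3(BJ)/def2-SVP in the gas phase goes with the lower reaction energy between the separate, relaxed molecules of the two sides, in the other one with the higher: the two do not go one way together; in one further pair the barrier differs though the reaction energy does not.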